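In `C/[N:4]=[CH:2]/[O:5][C:3](=O)c1cccc(C(F)(F)F)c1>>C[N:4]([CH:2]=[O:5])[C:3](=O)c1cccc(C(F)(F)F)c1` the bond N4-C3 forms and the bond O5-C3 breaks. As drawn, from left to right, this step is a Mumm rearrangement.

Read the two sides atom by atom. On the left, C3 carries a carbonyl oxygen and the benzene ring with the trifluoromethyl group, and its third neighbour is O5. O5 links C3 to C2. C2 carries one hydrogen and is drawn with a double bond to N4, and N4 carries the methyl group. On the right, C3 keeps its carbonyl oxygen and its ring, and its new neighbour is N4. N4 now holds three carbons: the methyl group, C2 and C3. C2-N4 drops to a single bond and C2-O5 rises to a double bond, so C2 and O5 end up as a formyl group on nitrogen. The atoms N4, C2 and O5 stay joined on both sides of the arrow, and the carbonyl group at C3 travels with its ring from O5 to N4.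

How high is the pass for that move? From which point on the reactant side is the climb counted? Does the figure stay put when the geometries stay and the level of theory changes? And where does the step end up in energy?

A word on the numbers comes first: energies are given in electronic energy at ωB97M-V/def2-TZVP//B3LYP-D3(BJ)/def2-SVP in the gas phase, unless something else is named, and a barrier is counted from the reactant at its lowest located minimum. For this move the calculation finds a barrier of 24.5 kcal/mol in electronic energy above the reactant at its lowest located minimum at ωB97M-V/def2-TZVP//B3LYP-D3(BJ)/def2-SVP in the gas phase.

The path has a starting point of its own, the minimum at its reactant end. Counted from that point, the same saddle point stands at a barrier of 22.7 kcal/mol in electronic energy above the minimum at the reactant end of the path at ωB97M-V/def2-TZVP//B3LYP-D3(BJ)/def2-SVP in the gas phase.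

Now keep the structures and change the level of theory. The barrier in electronic energy above the reactant at its lowest located minimum in the gas phase, always with the saddle point and the minima on both sides as optimised at B3LYP-D3(BJ)/def2-SVP, comes to 22.8 kcal/mol at B3LYP-D3(BJ)/def2-SVP, 24.5 kcal/mol at B3LYP/6-31G(d), 22.0 kcal/mol at PBE0-D3(BJ)/def2-TZVP, 24.4 kcal/mol at ωB97X-D/def2-TZVP and 24.5 kcal/mol at ωB97M-V/def2-TZVP.

Each of these can be set beside the level that produced the geometries. In the first comparison, going from B3LYP-D3(BJ)/def2-SVP to B3LYP/6-31G(d)//B3LYP-D3(BJ)/def2-SVP, in electronic energy in the gas phase, raises the barrier, counted from the reactant at its lowest located minimum, by 1.7 kcal/mol. In the second, going from B3LYP-D3(BJ)/def2-SVP to PBE0-D3(BJ)/def2-TZVP//B3LYP-D3(BJ)/def2-SVP, in electronic energy in the gas phase, moves the barrier, counted from the reactant at its lowest located minimum, by 0.7 kcal/mol, which counts as about the same. In the third, going from B3LYP-D3(BJ)/def2-SVP to ωB97X-D/def2-TZVP//B3LYP-D3(BJ)/def2-SVP, in electronic energy in the gas phase, raises the barrier, counted from the reactant at its lowest located minimum, by 1.7 kcal/mol.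

That leaves the product side. The step shows a reaction energy in electronic energy between the minima at the two ends of the path at B3LYP-D3(BJ)/def2-SVP in the gas phase that comes to -17.7 kcal/mol. The step has a reaction energy in electronic energy between the minima at the two ends of the path at ωB97M-V/def2-TZVP//B3LYP-D3(BJ)/def2-SVP in the gas phase that comes to -15.6 kcal/mol.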